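The forecaster thought at once of an acetyl carbon sliding from one end of a three-carbon unit to the other. Before going into that reasoning, the structures. The reactant is `C=C(/C=C\O)C(C)=O`, with labels `C=[C:3]([C:5](C)=O)/[CH:7]=[CH:4]\O`. C3 carries a terminal methylene group and the acetyl carbon C5, and it is joined to C7. C7 is joined to C4, which bears the hydroxyl group. The product is `C=[C:3]=[CH:7][CH:4](O)[C:5](C)=O`. Read off the drawings: C5-C3 breaks, C5-C4 forms, C3-C7 rises to a double bond and C4-C7 drops to a single bond. No hydrogen changes place. The methylene group stays on C3, so C3 ends up doubly bonded to two neighbours, and C4 ends up a saturated carbon with the hydroxyl and the acetyl group on it. The reacting atoms C5, C3, C7 and C4 close a ring of four atoms at the transition state.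

Now the reasoning from the structures alone. The forecaster reasoned that the migrating carbon would have to bridge the three-atom span while keeping partial contact with both ends. It reasoned that such a bridged arrangement should leave neither end well bonded, so the barrier should be a costly one. The forecaster judged the reactant to be stabilised by conjugation of the carbonyl group with the diene, and it thought that the product would have given that conjugation up. The step was therefore expected to cost energy overall. The forecaster inferred that the saddle point should lie close to the product geometry. The forming contact was expected to be somewhat shorter than the breaking one, with both stretched past ordinary single bonds. The hydroxyl group on C4 was thought to help the incoming acyl carbon, but the forecaster assumed that this help could not remove the cost of the bridge.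

On to the calculation, geometry to begin with. The bond that has to go starts from a C5-C3 distance of 1.50 Å at the reactant end of the path. In the optimised saddle point the same pair of atoms shows a C5-C3 distance of 1.92 Å at the transition state. The forecast of 2.20 Å for C5-C3 came out 0.28 Å too long. The new bond is heading for a C5-C4 distance of 1.54 Å at the product end of the path. On its way there the saddle point has a C5-C4 distance of 1.93 Å at the transition state. For this contact, the forecast of 2.05 Å for C5-C4 came out 0.12 Å too long, which counts as a hit.

How far have the two bonds come in terms of bond order? A note on definitions for later: the bond orders are of Wiberg's kind, in the IAO basis and the charges are IAO charges, at B3LYP-D3(BJ)/def2-SVP. The migrating carbon keeps a bond order of 0.47 for C5-C3 at the transition state and has a bond order of 0.49 for C5-C4. Along the three-carbon frame there is a bond order of 1.33 for C3-C7 and a bond order of 1.15 for C4-C7. As fractions of the whole change, C5-C3 has made 55% of its change in bond order, and C5-C4 has made 52% of its change in bond order. Where that places the saddle point along the path: the blind forecast that the transition state would be late does not hold: the saddle point is central.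

Energies come at the end. Convention, noted once: what follows is electronic energy at ωB97M-V/def2-TZVP on geometries from B3LYP-D3(BJ)/def2-SVP in the gas phase wherever nothing else is named, with each barrier counted from the minimum at the reactant end of the path. Between the two minima the calculation finds a 19.9 kcal/mol reaction energy in electronic energy between the minima at the two ends of the path at ωB97M-V/def2-TZVP//B3LYP-D3(BJ)/def2-SVP in the gas phase. The climb to the four-atom ring comes out as a barrier of 84.1 kcal/mol in electronic energy above the minimum at the reactant end of the path at ωB97M-V/def2-TZVP//B3LYP-D3(BJ)/def2-SVP in the gas phase. The blind forecast of 48.0 kcal/mol for the barrier in electronic energy above the minimum at the reactant end of the path at ωB97M-V/def2-TZVP//B3LYP-D3(BJ)/def2-SVP in the gas phase came out 36.1 kcal/mol too low.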